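Here is the drawing with its labelled atoms, and the bonds to name come straight off it: `C[C@H:6]1[CH:8]=[C:7](Oc2ccccc2)[O:1]1>>C/[CH:6]=[CH:8]/[C:7](Oc1ccccc1)=[O:1]`. The step drawn here, read from left to right, is a four-electron ring opening of a 2H-oxete. O1-C6 breaks, and no bond forms between atoms that start apart. O1-C7 rises to a double bond, C8-C6 rises to a double bond, and C7-C8 drops to a single bond. The reactant is a four-membered ring of O1, C7, C8 and C6, and the double bond of that ring joins C7 and C8. C7 carries a phenoxy group as well as the ring oxygen O1. C6 is a stereocentre and carries a methyl group and a hydrogen, while C8 carries one hydrogen. The product is an open-chain phenyl ester. C7 is its carbonyl carbon, O1 is its carbonyl oxygen, and the phenoxy group supplies the ester oxygen. C6 and C8 are the alkene carbons of the product, with the methyl group on C6 trans to the ester group on C8, and C6 is no stereocentre in this structure. Each barrier stands above the reactant at its lowest located minimum; the geometries are those optimised in the gas phase, and a solvent model enters by single-point energies on them; the barriers told here are electronic energies, all at B3LYP-D3(BJ)/def2-SVP. This step's barrier stands at 16.0 kcal/mol in a conductor-like polarizable continuum model of acetonitrile and at 16.2 kcal/mol in the SMD (solvation model based on density) continuum model of acetonitrile: the change of model shifts the barrier by +0.2 kcal/mol. Across the 318 steps counted in this class, a median shift of +0.3 kcal/mol is found, and a span of +0.1 kcal/mol to +0.5 kcal/mol for eight of ten; this step is one of the counted; it lies within that span. With a further step of the class in view, the estimate of the barrier in the SMD model of acetonitrile is the value in the conductor-like model of acetonitrile plus 0.3 kcal/mol, the margin being 0.2 kcal/mol (so far does the span reach from its median); the margin speaks of the shift alone and leaves open whether either model is right; at 0.2 kcal/mol the margin is over half of the median's 0.3 kcal/mol: the rule says which way the barrier shifts rather than how far. For the step at hand, 16.0 kcal/mol plus 0.3 kcal/mol gives 16.3 kcal/mol, and the calculation in the SMD model of acetonitrile has 16.2 kcal/mol, and that leaves 0.1 kcal/mol, inside the margin; without the 0.3 kcal/mol of the rule the gap is 0.2 kcal/mol.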